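`Clc1ccc([C:7]2=[CH:6][CH2:1]C[CH2:4]2)cc1`

The question is what exchanging the 4-chlorophenyl group on C7 for a trifluoromethyl group does to the barrier for loss of dihydrogen from a cyclopentene ring.

As drawn, `Clc1ccc([C:7]2=[CH:6][CH2:1]C[CH2:4]2)cc1` and `FC(F)(F)[C:7]1=[CH:6][CH2:1]C[CH2:4]1` are five-membered rings that differ in the group on C7, one end of the C6-C7 double bond. C7 is bonded to C6 and C4. H4 sits on C4, H1 sits on C1, and C1 is bonded to C6. In the step `Clc1ccc([C:7]2=[CH:6][CH2:1]C[CH2:4]2)cc1>>Clc1ccc([C:7]2=[CH:4]C[CH:1]=[CH:6]2)cc1.[H][H]`, H1-C1 breaks, C4-H4 breaks and H1-H4 forms, while C1-C6 rises to a double bond, C7-C4 rises to a double bond and C6-C7 drops to a single bond. The varied group stands directly on a reacting atom, C7, and next to C4, the carbon that gives up H4.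

The forecaster pictured a delocalized pi system over C1, C6, C7 and C4 at the transition state. The forecaster reasoned that an aryl ring would stabilize this loosened system at C7 more than the plain alkene of the reactant. The forecaster assumed that the trifluoromethyl group would offer no conjugation and would pull density away from C7. The forecaster concluded that the 4-chlorophenyl member should have the lower barrier. It reasoned that a group at a single carbon would limit the gap between the two barriers.

Energies are given in electronic energy at ωB97M-V/def2-TZVP//B3LYP-D3(BJ)/def2-SVP in the gas phase, unless something else is named, and a barrier is counted from the reactant at its lowest located minimum. The blind forecast that the 4-chlorophenyl member would have the lower barrier holds: the barrier in electronic energy above the reactant at its lowest located minimum at ωB97M-V/def2-TZVP//B3LYP-D3(BJ)/def2-SVP in the gas phase for the 4-chlorophenyl member, 64.6 kcal/mol, is lower than that for the trifluoromethyl member, 65.7 kcal/mol. As for the size of the difference, the blind forecast of 2.5 kcal/mol for the gap by which the 4-chlorophenyl member would lie below the other, both barriers taken in electronic energy above the reactant at its lowest located minimum at ωB97M-V/def2-TZVP//B3LYP-D3(BJ)/def2-SVP in the gas phase, came out 1.4 kcal/mol too large, which counts as a hit. In the calculation, the barrier in electronic energy above the reactant at its lowest located minimum at ωB97M-V/def2-TZVP//B3LYP-D3(BJ)/def2-SVP in the gas phase of the 4-chlorophenyl member lies 1.1 kcal/mol below that of the trifluoromethyl member.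

The transition states come next, bond by bond. The charges are IAO charges and the bond orders are of Wiberg's kind, in the IAO basis, at B3LYP-D3(BJ)/def2-SVP. C4-H4 and H1-C1 are the two bonds that break, and the varied group sits next to the carbon of C4-H4. How far has each of them stretched? Among the computed lengths, H1-C1 at the transition state of the 4-chlorophenyl member, 1.59 Å, and C4-H4, 1.56 Å, are about the same, and at the transition state of the 4-chlorophenyl member, H1-C1 and C4-H4 are about equally far along. Turning to the other group, H1-C1 at the transition state of the trifluoromethyl member, 1.59 Å, and C4-H4, 1.57 Å, are about the same, and H1-C1 and C4-H4 are about equally far along at the transition state of the trifluoromethyl member.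

The forming bond H1-H4 and the charges on the four atoms around it come next. The two members are about the same in the H1-H4 distance, the H1-C1 distance, the C4-H4 distance, the charge on H1, the charge on C1, the charge on C4 and the charge on H4, all at the transition state. Along the path, the transition state is central in both members.

Each step ends with the ring diene and dihydrogen, and the reaction energy in electronic energy between the separate, relaxed molecules of the two sides at ωB97M-V/def2-TZVP//B3LYP-D3(BJ)/def2-SVP in the gas phase for the trifluoromethyl member, 33.5 kcal/mol, and that for the 4-chlorophenyl member, 33.1 kcal/mol, are about the same. Taken at the level of the geometries, the barrier in electronic energy above the reactant at its lowest located minimum at B3LYP-D3(BJ)/def2-SVP in the gas phase for the trifluoromethyl member, 62.2 kcal/mol, and that for the 4-chlorophenyl member, 61.2 kcal/mol, are about the same.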